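`C=C/[CH:1]=[CH:7]\[CH:2]=[CH:3]/[CH2:8]N(C)C(C)=O>>C=C[CH2:1]/[CH:7]=[CH:2]\[CH:3]=[CH:8]\N(C)C(C)=O`

`C=C/[CH:1]=[CH:7]\[CH:2]=[CH:3]/[CH2:8]c1ccoc1>>C=C[CH2:1]/[CH:7]=[CH:2]\[CH:3]=[CH:8]\c1ccoc1`

The two reactions drawn here belong to one class: read from left to right, each is a [1,5]-sigmatropic hydrogen shift.

What stays the same in both reactions is the carbon chain: seven carbons in an open line, starting at an unlabelled vinyl end, running through C1, C7, C2 and C3, and ending at C8. In each reactant, C7-C1 and C3-C2 are drawn as double bonds, as is the vinyl end, and C8 is a saturated carbon bearing H8, a second hydrogen and one substituent. The hydrogen H8 moves along the chain from C8 to C1: H8-C1 forms and H8-C8 breaks in the same step. C3-C2 and C7-C1 each drop to a single bond, while C8-C3 and C2-C7 each rise to a double bond. The one group that is changed stands on C8, directly on the atom where H8-C8 breaks. In the acetyl(methyl)amino member it is a nitrogen carrying a methyl group and an acetyl group, bound to C8 through that nitrogen. In the 3-furyl member it is a furan ring, five-membered with one oxygen, bound to C8 through a ring carbon. Each product has C1 as a methylene carbon between the untouched vinyl end and a diene running from C7 to C8, with the group on the diene end C8.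

The energies at both levels rest on the geometries optimised at B3LYP-D3(BJ)/def2-SVP; either member's barrier starts from the reactant at its lowest located minimum; the kind of energy and the medium stay the same throughout: electronic energy, in the gas phase; a gap is called only where it is larger than 1.0 kcal/mol.

At B3LYP/def2-SVP the calculation gives 38.5 kcal/mol for the acetyl(methyl)amino member and 39.3 kcal/mol for the 3-furyl member; at 0.8 kcal/mol apart the two are too close to call.

At B3LYP-D3(BJ)/def2-SVP one finds a barrier of 35.3 kcal/mol for the acetyl(methyl)amino member and of 36.4 kcal/mol for the 3-furyl member: the two lie 1.1 kcal/mol apart, and the acetyl(methyl)amino member has the lower barrier.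

The acetyl(methyl)amino member's barrier moves by -3.2 kcal/mol from B3LYP/def2-SVP to B3LYP-D3(BJ)/def2-SVP, the 3-furyl member's by -2.9 kcal/mol; the gap, the 3-furyl member's barrier less the acetyl(methyl)amino member's, goes from +0.8 kcal/mol to +1.1 kcal/mol: a move of 0.3 kcal/mol.

Across 243 counted pairs of 139 reactions in this class, 2.5 kcal/mol is the median size of a barrier's move and 0.3 kcal/mol that of a gap's; eight of ten gaps move by 0.8 kcal/mol or less; of the 113 pairs with a called gap at B3LYP/def2-SVP the order is the same at B3LYP-D3(BJ)/def2-SVP for 99, the other way round for 1 and too close to call for 13; the class's count takes in this pair too.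

As for a further pair of this class, the gap at B3LYP-D3(BJ)/def2-SVP is usually found within 0.8 kcal/mol of the gap at B3LYP/def2-SVP; a single barrier is another matter: its median move, 2.5 kcal/mol, is at least twice the gap's, 0.3 kcal/mol; these numbers are on the change of level alone, not on how true either level is.

This pair's gap moves by 0.3 kcal/mol, within the allowance of 0.8 kcal/mol; the order of the two is too close to call at B3LYP/def2-SVP and called at B3LYP-D3(BJ)/def2-SVP, with the acetyl(methyl)amino member the lower.

How often such an estimate holds was counted on some computed cases of the class; for further cases it may hold less often.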